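`C/[N:6]=[N+:5](\C)[N-:3]C1CC1.C[C:7]#[CH:4]>>C[N:6]1[N:5](C)[N:3](C2CC2)[CH:4]=[C:7]1C`

`C/[N:6]=[N+:5](\C)[N-:3]C1CC1.FC(F)[C:7]#[CH:4]>>C[N:6]1[N:5](C)[N:3](C2CC2)[CH:4]=[C:7]1C(F)F`

One class holds both reactions shown: taken from left to right as drawn, either one is a 1,3-dipolar cycloaddition of an azimine to an alkyne.

The two structures differ in one group: the methyl group on C7 of the methyl member's alkyne is a difluoromethyl group in the difluoromethyl member. The left-hand side of each reaction holds two separate molecules. One is the same azimine in both members, an open chain N6-N5-N3 with a methyl group on N6, a methyl group on N5 and a cyclopropyl group on N3; N5 carries a formal positive charge and N3 a formal negative charge. The other is a terminal alkyne, with C7 triple-bonded to C4, the varied group on C7 and hydrogen on C4. The right-hand side of each reaction is one neutral molecule with a five-membered ring of N6, N5, N3, C4 and C7. Two bonds are new on that side: N6-C7 and N3-C4. No atom pair bonded on the left-hand side is unbonded on the right-hand side. N6-N5 drops to a single bond, and C7-C4 is a double bond in the ring, where the left-hand side has a triple bond. On both sides of each reaction the varied group stands directly on C7, an atom whose bonds change. The two fluorine atoms of the difluoromethyl group stand on the group's carbon, one atom removed from C7.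

The reaction energies compared are electronic ones, for the gas phase; at neither level is a structure relaxed again: reactants and products stand as optimised at B3LYP-D3(BJ)/def2-SVP; reaction energies are ranked with their signs, the more negative being the lower, and not ranked at 1.0 kcal/mol or less apart; both reaction energies are defined alike: the difference between the separate, relaxed molecules of the two sides, with the left-hand side subtracted. Taken at B3LYP-D3(BJ)/def2-SVP, the reaction energy is -66.6 kcal/mol in the methyl member's case and -60.0 kcal/mol in the difluoromethyl member's; the difference comes to 6.6 kcal/mol, and the lower value belongs to the methyl member. At ωB97M-V/def2-TZVP the reaction energy of the methyl member is -66.8 kcal/mol and that of the difluoromethyl member -58.4 kcal/mol: a difference of 8.4 kcal/mol, and the methyl member lies lower. The difference, the difluoromethyl member's reaction energy less the methyl member's, is what a formal exchange would cost or give: the difluoromethyl member's reaction forwards together with the methyl member's backwards. Between B3LYP-D3(BJ)/def2-SVP and ωB97M-V/def2-TZVP the shifts in reaction energy are -0.2 kcal/mol for the methyl member, +1.6 kcal/mol for the difluoromethyl member; the difference was +6.6 kcal/mol and becomes +8.4 kcal/mol: a change of 1.8 kcal/mol. The count for this class covers 570 pairs built from 377 reactions: the median shift of a reaction energy is 1.6 kcal/mol in size, the median change of a difference 1.1 kcal/mol; eight in ten differences change by 2.0 kcal/mol or less; 447 pairs can be ranked at B3LYP-D3(BJ)/def2-SVP, and at ωB97M-V/def2-TZVP the ranking is unchanged in 417, reversed in 1 and lost, as too close, in 29; that count includes this pair. For one more pair from the class, take the difference at ωB97M-V/def2-TZVP to be its value at B3LYP-D3(BJ)/def2-SVP: within 2.0 kcal/mol of that value eight times out of ten; the lower member stays the lower in 417 of 447 pairs that can be ranked; one reaction energy alone shifts by 1.6 kcal/mol in the median, more than the 1.1 kcal/mol of a difference but short of double; whether either level is right in itself, these counts do not say. In this pair the difference changes by 1.8 kcal/mol, within the rule's 2.0 kcal/mol; and the methyl member keeps the lower reaction energy from B3LYP-D3(BJ)/def2-SVP to ωB97M-V/def2-TZVP.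

How often such an estimate holds was counted on some computed cases of the class; for further cases it may hold less often.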